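From `CC[C:2]#[N+:3][N-:9]C` and `Fc1ccc([C:5]#[CH:6])cc1`, two bonds have to be made, one at C2 and one at N9, and none has to be broken outright. In the first molecule, C2 carries the ethyl group, N3 stands in the middle with a formal positive charge, and N9 carries the methyl group and a formal negative charge. In the other molecule, C5 and C6 are the two ends of the triple bond: C5 carries the fluorinated benzene ring and C6 carries a hydrogen. C2-N3 and C5-C6 are drawn as triple bonds here and stand as ring bonds in the product.

Which end goes to which? The two ends of one molecule can pair with the two ends of the other in two ways. The first pairing is `CC[C:2]#[N+:3][N-:9]C.Fc1ccc([C:5]#[CH:6])cc1>>CC[c:2]1[n:3][n:9](C)[c:5](-c2ccc(F)cc2)[cH:6]1`. Here C2-C6 and N9-C5 form, and the product is `CC[c:2]1[cH:6][c:5](-c2ccc(F)cc2)[n:9](C)[n:3]1`, with the fluorinated ring on the carbon bonded to N9. This is the substituted carbon at nitrogen path. The second pairing is `CC[C:2]#[N+:3][N-:9]C.Fc1ccc([C:5]#[CH:6])cc1>>CC[c:2]1[n:3][n:9](C)[cH:6][c:5]1-c1ccc(F)cc1`. Here C2-C5 and N9-C6 form, and the product is `CC[c:2]1[n:3][n:9](C)[cH:6][c:5]1-c1ccc(F)cc1`, with the fluorinated ring on the carbon bonded to C2. This is the substituted carbon at carbon path. Each product holds a ring of five atoms, so the two paths start from the same molecules and end in isomers.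

That leaves several questions open. How far have the new bonds come at each transition state? How high is each barrier? Does either path stand clear of the other? And where do the two transition states differ?

To follow a new bond, set its order at the saddle point against its order in the product; charges are IAO charges and bond orders are Wiberg bond orders in the IAO basis, at B3LYP-D3(BJ)/def2-SVP. For the pairing of C2 with C6 and of N9 with C5, C2-C6 has covered 16% of the way to its product bond order at the transition state of the substituted carbon at nitrogen path, and N9-C5 has covered 11% of the way to its product bond order. For the pairing of C2 with C5 and of N9 with C6, C2-C5 has covered 15% of the way to its product bond order at the transition state of the substituted carbon at carbon path, and N9-C6 has covered 17% of the way to its product bond order. As to where the saddle points stand along their paths, the transition state is early in both paths.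

How high are these saddle points? For the energies from here on, unless something else is named, an energy here is an electronic energy at ωB97M-V/def2-TZVP on geometries from B3LYP-D3(BJ)/def2-SVP in the gas phase, and a barrier is counted from the separated molecules. Both paths start from the same two molecules, so their barriers can stand side by side. The barrier in electronic energy above the separated molecules at ωB97M-V/def2-TZVP//B3LYP-D3(BJ)/def2-SVP in the gas phase on the substituted carbon at carbon path, 6.5 kcal/mol, and that on the substituted carbon at nitrogen path, 5.9 kcal/mol, are about the same. Put as a gap, the barrier in electronic energy above the separated molecules at ωB97M-V/def2-TZVP//B3LYP-D3(BJ)/def2-SVP in the gas phase of the substituted carbon at nitrogen path and that of the substituted carbon at carbon path lie 0.6 kcal/mol apart, which counts as about the same.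

Can a verdict be drawn from that gap? The substituted carbon at nitrogen path and the substituted carbon at carbon path lie too close to name a winner.

What do the two transition states look like next to each other? The two paths are about the same in the charge on C2 and the charge on N9, all at the transition state. The atoms that change partners between the paths are C5 and C6. At the saddle point where C5 meets N9, the calculation has C5 with a charge of -0.04 e at the transition state of the substituted carbon at nitrogen path and C6 with a charge of -0.24 e. At the saddle point where C5 meets C2, it has C5 with a charge of -0.07 e at the transition state of the substituted carbon at carbon path and C6 with a charge of -0.20 e.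

And the two ends of the paths? Each path closes its own ring, with the fluorinated ring on a different carbon. The reaction energy in electronic energy between the separate, relaxed molecules of the two sides at ωB97M-V/def2-TZVP//B3LYP-D3(BJ)/def2-SVP in the gas phase on the substituted carbon at carbon path, -112.3 kcal/mol, and that on the substituted carbon at nitrogen path, -112.5 kcal/mol, are about the same.

How do the two barriers stand at the level used to optimise the structures? The barrier in electronic energy above the separated molecules at B3LYP-D3(BJ)/def2-SVP in the gas phase on the substituted carbon at carbon path, 3.4 kcal/mol, is higher than that on the substituted carbon at nitrogen path, 2.2 kcal/mol.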